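Which bonds have to be made and broken in `c12c(n[c:5]([O-:7])n1C)cc(c(c2)OC)-c1nc(C)c([nH]1)-c1cccnc1.C[CH2:8][Br:1]>>c1c2n[c:5](n(C)c2cc(c1-c1nc(c([nH]1)-c1cccnc1)C)OC)[O:7][CH2:8]C.[Br-:1]`? O7-C8 forms, and C8-Br1 breaks. The change drawn is a displacement of halide from an alkyl halide by an aryloxide. In the substrate the formal negative charge stands on O7, which is bonded to C5; on the right of the arrow O7 carries the ethyl group and the bromide ion bears the charge. Between these two sides lies one saddle point, and a sceptic asks what has to be known before anyone quotes its barrier. What kind of energy is meant? From which zero is it counted? How far apart do the answers lie?

The setting has to be named first: barriers start from the separate molecules, as gas-phase electronic energy, unless said otherwise. OrbMol v2 (a neural network potential) provided both geometries and energies. For the step as drawn, the computation gives a barrier of 5.6 kcal/mol in electronic energy above the separate molecules. The path was followed from one initial conformer.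

That number is bare electronic energy. What becomes of the barrier once vibrations enter the count? The treatment of low modes after Grimme gives each vibration an entropy between that of a harmonic oscillator and that of a free rotor, the softer the vibration the closer to the rotor, while zero-point energy and enthalpy stay harmonic. On this treatment the step stands at a barrier of 18.5 kcal/mol in free energy (low modes treated after Grimme, 1 atm and 298 K) above the separated molecules. Set beside the electronic figure, free energy in place of electronic energy raises the barrier measured from the separate molecules by 12.9 kcal/mol.

Is the zero itself beyond question? What does the count look like if the two partners are taken lying together as one pair, and the molecules apart are left aside? In that count this step has a barrier of 17.5 kcal/mol in electronic energy above the two partners' complex. How far apart do the two zeros lie? Counting from the partners' complex instead of the separated molecules puts 11.9 kcal/mol on the electronic barrier. Free energy on the same footing, the remaining combination here, comes to a barrier of 18.6 kcal/mol in free energy above the complex of both partners. The potential imitates ωB97M-V with def2-TZVPD.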